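I start with the ring of atoms in which the bonds change, and I write the step out in full: `COC(=O)[N:7]=[N+:5]=[N-:8].C[C:9](C1CC1)=[CH2:2]>>COC(=O)[N:7]1[N:5]=[N:8][C@@:9](C)(C2CC2)[CH2:2]1`. At the saddle point the reacting atoms form a ring of five atoms: N7, N5, N8, C9 and C2. As drawn, from left to right, this step is a 1,3-dipolar cycloaddition of an azide to an alkene.

I read the partners next. N7 carries the ester group. N8 is the terminal nitrogen of the azide, and N5 stands between them. On the alkene, C9 carries a methyl group and a cyclopropyl ring, while C2 is the methylene end. Two bonds form: N7-C2 and N8-C9. C2-C9 drops to a single bond. N7-N5 drops to a single bond too.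

Now the structures. The saddle point and the minima on both sides were optimised at B3LYP-D3(BJ)/def2-SVP. Every other level is a single point on those geometries. I have three questions. How high is the barrier at the geometry's own level? What do the other levels give on the same structures? How far does each of them lie from the first value?

I fix the convention here: unless the sentence names something else, read every energy as electronic energy at B3LYP-D3(BJ)/def2-SVP in the gas phase and every barrier as measured from the separated molecules. My starting value is a 14.4 kcal/mol barrier above the separated molecules, in electronic energy at B3LYP-D3(BJ)/def2-SVP in the gas phase. I keep the basis set and change to the next functional, which gives a 14.7 kcal/mol barrier above the separated molecules, in electronic energy at PBE0-D3(BJ)/def2-SVP//B3LYP-D3(BJ)/def2-SVP in the gas phase. The remaining level has its own functional and its own basis set, and there the step has a 20.6 kcal/mol barrier above the separated molecules, in electronic energy at ωB97X-D/6-311+G(d,p)//B3LYP-D3(BJ)/def2-SVP in the gas phase.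

Now I look at the whole step, from the two molecules to the ring. I begin with a reaction energy of -31.0 kcal/mol between the separate, relaxed molecules of the two sides, in electronic energy at B3LYP-D3(BJ)/def2-SVP in the gas phase. Next in line comes a reaction energy of -38.6 kcal/mol between the separate, relaxed molecules of the two sides, in electronic energy at PBE0-D3(BJ)/def2-SVP//B3LYP-D3(BJ)/def2-SVP in the gas phase. The third entry is a reaction energy of -34.0 kcal/mol between the separate, relaxed molecules of the two sides, in electronic energy at ωB97X-D/6-311+G(d,p)//B3LYP-D3(BJ)/def2-SVP in the gas phase.

That leaves my last question, and I take the levels in the same order. From B3LYP-D3(BJ)/def2-SVP to PBE0-D3(BJ)/def2-SVP//B3LYP-D3(BJ)/def2-SVP the barrier, counted from the separated molecules, moves by 0.3 kcal/mol: the two values count as about the same; both barriers are in electronic energy in the gas phase. From B3LYP-D3(BJ)/def2-SVP to ωB97X-D/6-311+G(d,p)//B3LYP-D3(BJ)/def2-SVP the barrier, counted from the separated molecules, rises by 6.2 kcal/mol; both barriers are in electronic energy in the gas phase.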